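`C[C:1](=[O:5])[CH:10]=[C:9]=[O:2].FC(F)(F)[C:8]#[CH:4]>>C[c:1]1[o:5][cH:4][c:8](C(F)(F)F)[c:9](=[O:2])[cH:10]1`

`CC(C)O[C:1](=[O:5])[CH:10]=[C:9]=[O:2].FC(F)(F)[C:8]#[CH:4]>>CC(C)O[c:1]1[o:5][cH:4][c:8](C(F)(F)F)[c:9](=[O:2])[cH:10]1`

The pair shown is made of two reactions of a single class: from left to right as drawn, a [4+2] cycloaddition of an alpha-oxoketene with an alkyne to a 4H-pyran-4-one each time.

The methyl member and the isopropoxy member share one alkyne, the same reacting atoms and the same bond changes. On each left-hand side stand two separate molecules: the alkyne, with C4 carrying hydrogen and C8 carrying a trifluoromethyl group, and an open chain in which O5 is doubly bonded to C1, C1 is joined to C10, and C10 is doubly bonded to the ketene carbon C9, which holds O2. On each right-hand side stands one molecule with a six-membered ring. Its ring runs C1, O5, C4, C8, C9, C10 and back to C1, with O2 as the carbonyl oxygen on C9. The right-hand side has two bonds that the left-hand side lacks: O5-C4 and C9-C8 form, and they join the two molecules into the ring. No bond between two atoms is lost outright. O5-C1 drops to a single bond, C10-C9 drops to a single bond, C1-C10 rises to a double bond, and the triple bond C4-C8 becomes a double bond. The one group that is changed stands on C1: a methyl group, bonded through its carbon, in the methyl member, and an isopropoxy group, bonded through its oxygen, in the isopropoxy member. On both sides it sits on C1, an atom whose bonds change. C1 lies next to O5, one end of the new bond O5-C4, and two bonds away from C9, one end of the new bond C9-C8.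

Structures are not part of the comparison: reactants and products are the gas-phase ones in both media; lower means further towards the negative; at 1.0 kcal/mol or less apart, two reaction energies are too close to call; one definition serves both members: right-hand side less left-hand side, taken between the separate, relaxed molecules of the two sides; the four reaction energies are electronic energies, computed at B3LYP-D3(BJ)/def2-SVP. The reaction energies in the gas phase are -68.6 kcal/mol (the methyl member) and -53.8 kcal/mol (the isopropoxy member); the methyl member's reaction energy is the lower of the two, by 14.8 kcal/mol. In a conductor-like polarizable continuum model of acetonitrile the methyl member shows a reaction energy of -69.0 kcal/mol, the isopropoxy member one of -56.0 kcal/mol; the two differ by 13.0 kcal/mol, with the methyl member the lower. On paper, the isopropoxy member's reaction forwards and the methyl member's backwards add up to an exchange, whose energy is the isopropoxy member's reaction energy less the methyl member's. The step from the gas phase to the conductor-like model of acetonitrile changes the reaction energy of the methyl member by -0.4 kcal/mol and that of the isopropoxy member by -2.2 kcal/mol; the difference between the two changes by 1.8 kcal/mol, from +14.8 kcal/mol to +13.0 kcal/mol. In this class, where 333 pairs of 229 reactions are counted, a pair's difference changes by a median of 0.4 kcal/mol, against 0.9 kcal/mol for a reaction energy alone, both as sizes; in eight pairs out of ten the change is 1.1 kcal/mol or less; a lower member is named in the gas phase in 217 pairs; in the conductor-like model of acetonitrile that member stays lower in 196, gives way in 1, and the call is too close in 20; this pair was itself counted. Given a further pair from this class, the difference in the conductor-like model of acetonitrile can be put equal to the one in the gas phase, a rule that is off by 1.1 kcal/mol or less eight times out of ten; of the 217 ranked pairs the ranking survives in 196; single reaction energies are shifted at least twice as much, 0.9 kcal/mol against 0.4 kcal/mol in the median; the accuracy of the continuum model is not what these counts test. This pair's own difference changes by 1.8 kcal/mol between the two settings, outside the rule's 1.1 kcal/mol; and the methyl member keeps the lower reaction energy from the gas phase to the conductor-like model of acetonitrile.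

How often such an estimate holds was counted on some computed cases of the class; for further cases it may hold less often.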